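Which bonds are gone and which are new across this step? In the drawn reaction `N#C[C:11]1=[C:3](C#N)[C@@:5]2(c3ncco3)[CH:7]=[CH:10][C@@H:6]1[CH2:1][CH2:8]2>>N#C[c:11]1[c:3](C#N)[c:5](-c2ncco2)[cH:7][cH:10][cH:6]1.[CH2:1]=[CH2:8]`, C5 bears an oxazole ring, joined through the carbon between its nitrogen and its oxygen, while C6 bears a hydrogen, and the adjacent carbons C3 and C11 each bear a cyano group.

The step drawn here, read from left to right, is a retro-Diels-Alder loss of an alkene from a bicyclooctadiene to an arene.

The reactant is a single bicyclic molecule with C5 and C6 as its bridgeheads, and three two-carbon bridges span them. C3-C11 and C10-C7 are drawn as double bonds, and the third bridge is made of the methylene carbons C1 and C8. The product side holds two molecules. One is ethene, `[CH2:1]=[CH2:8]`, built from C1 and C8. The other is the arene `N#C[c:11]1[cH:6][cH:10][cH:7][c:5](-c2ncco2)[c:3]1C#N`, a benzene ring built from C5, C3, C11, C6, C10 and C7.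

C5-C8 breaks and C6-C1 breaks, and each of these bonds joins a bridgehead to a methylene carbon. The drawing shows no bond between two atoms that were unbonded in the reactant. C1-C8 rises to a double bond. C5-C3, C5-C7, C11-C6 and C6-C10, drawn single in the reactant, gain double-bond character as ring bonds of the arene. C3-C11 and C10-C7, drawn double in the reactant, are ring bonds of the arene as well. C5 and C6 each have four neighbours in the reactant and three in the arene.

The two reaction energies told here are taken between the separate, relaxed molecules of the two sides, as the product side's energy less the reactant side's; throughout this class one molecule becomes two; the level is B3LYP-D3(BJ)/def2-SVP in the gas phase, for geometries and harmonic frequencies too.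

The correction of this step is -4.3 kcal/mol: its reaction energy is 0.0 kcal/mol in electronic energy and -4.3 kcal/mol with zero-point energy.

The correction is a change in zero-point energy, the energy that every vibration keeps even at absolute zero: where one molecule splits, some of its vibrations turn into translation and rotation of the two parts, which takes from the product side's zero-point energy.

Leaving the class aside and counting all 8,144 computed steps in which one molecule becomes two, none larger than 24 non-hydrogen atoms, the correction has a median of -3.8 kcal/mol, and four in five lie between -5.0 kcal/mol and -2.4 kcal/mol; without a class to go by, the estimate is the electronic reaction energy less 3.8 kcal/mol, give or take 1.4 kcal/mol.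

For the 149 steps counted in this class alone the correction has a median of -4.4 kcal/mol and spans -4.9 kcal/mol to -3.6 kcal/mol in four cases of five; the step told here stands inside that range.

On a further step of the class the estimate of the reaction energy with zero-point energy is its electronic reaction energy less 4.4 kcal/mol, give or take 0.8 kcal/mol (how far that range reaches from its median); such a margin covers the correction alone and says nothing of how accurate either reaction energy is.

This step by the coarser rule: -3.8 kcal/mol, against -4.3 kcal/mol from the calculation, a gap of 0.5 kcal/mol, inside that rule's margin of 1.4 kcal/mol.

With the class known, 0.0 kcal/mol less 4.4 kcal/mol comes to -4.4 kcal/mol, which leaves 0.1 kcal/mol to the computed -4.3 kcal/mol, inside the class's margin of 0.8 kcal/mol; here the class's rule comes nearer.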